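`c1ccc([CH:7]=[N+:8]=[N-:9])cc1.COC[CH:3]=[CH2:4]`

Notes to self on the diazo plus allyl ether case. On seeing the structures, the forecaster thought of a cycloaddition between a three-atom unit and an alkene. The forecaster pictured the diazo group as that unit, with C7 as its carbon end and N9 as its nitrogen end. What can be read straight off the drawing: C7 carries the phenyl ring, C3 carries the methoxymethyl group, and C4 is a plain methylene end. C7-C3 forms and N9-C4 forms, and the product holds a ring of five atoms with a nitrogen-nitrogen double bond.

How the forecast went from there. The forecaster reasoned that C7 was the nucleophilic end of the diazo unit. It reasoned that the phenyl group would sharpen this character at C7, which is probably mistaken, as phenyl delocalises that carbon's electron density and tends to make it less nucleophilic. The forecaster judged the methoxymethyl group to be only a weak electron releaser, so the alkene should count as one with no activating group. The barrier was therefore expected to be moderate, above what an alkene with an activating group would show. The forecaster argued that two sigma bonds would replace two pi bonds, so that the reaction should release a lot of energy. The transition state should then come early, and both new bonds were expected to be still long there. On the lengths, the forecaster thought that carbon-carbon bond making would run further than carbon-nitrogen bond making. The nitrogen-carbon contact was thus expected to be the longer of the two at the saddle point.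

Now the computed side, starting with names for later use: partner A is `[N-:9]=[N+:8]=[CH:7]c1ccccc1`, which bears C7, N8 and N9, and partner B is `[CH2:4]=[CH:3]COC`, which bears C3 and C4. At the saddle point the reacting atoms form a ring of five atoms. Geometry comes before any energy in these notes. For the carbon-carbon contact, the optimised saddle point has a C7-C3 distance of 2.22 Å at the transition state. The forecast of 2.25 Å for C7-C3 came out 0.03 Å too long, which counts as a hit. For reference, the same contact ends up as a C7-C3 distance of 1.55 Å at the product end of the path. Turning to the other new bond, the structure shows an N9-C4 distance of 2.23 Å at the transition state. On this second length, the forecast of 2.40 Å for N9-C4 came out 0.17 Å too long. In the finished ring the calculation has an N9-C4 distance of 1.48 Å at the product end of the path.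

Next question: how far along are the bonds at that point? A convention is needed to talk about this: bond orders are Wiberg bond orders in the IAO basis and charges are IAO charges, at B3LYP-D3(BJ)/def2-SVP. For the two new bonds, the bond order of C7-C3 at the transition state, 0.34, and that of N9-C4, 0.33, are about the same. In terms of progress, the two forming bonds have made 34% of their change in bond order on average at the transition state. The alkene bond still shows a C3-C4 bond order of 1.56, and inside the diazo unit I note a C7-N8 bond order of 1.24 and an N9-N8 bond order of 2.26. As for the path itself, the path runs in one stage. Regarding the position of the saddle point, the blind forecast that the transition state would be early holds: the transition state is early.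

What does it cost to get the two molecules into shape? Energy convention for everything below: unless something else is named, an energy here is an electronic energy at ωB97M-V/def2-TZVP on geometries from B3LYP-D3(BJ)/def2-SVP in the gas phase, and a barrier is counted from the complex of the two partners. The breakdown is worth keeping in one line: the 20.1 kcal/mol of electronic energy to distort partner A, the 9.5 kcal/mol of electronic energy to distort partner B and the electronic interaction energy of -19.4 kcal/mol between them add up to the barrier of 10.2 kcal/mol in electronic energy above the separated molecules at B3LYP-D3(BJ)/def2-SVP in the gas phase. Charge flow between the fragments is also on file: partner A has given up 0.07 e of charge at the transition state.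

Then the overall energy change. Between the end points the calculation arrives at a reaction energy in electronic energy between the minima at the two ends of the path at ωB97M-V/def2-TZVP//B3LYP-D3(BJ)/def2-SVP in the gas phase that comes to -33.5 kcal/mol.

Finally the climb from the complex, which is the number I care about for calibration. The saddle point corresponds to a barrier of 18.2 kcal/mol in electronic energy above the complex of the two partners at ωB97M-V/def2-TZVP//B3LYP-D3(BJ)/def2-SVP in the gas phase. The blind forecast of 17.0 kcal/mol for the barrier in electronic energy above the complex of the two partners at ωB97M-V/def2-TZVP//B3LYP-D3(BJ)/def2-SVP in the gas phase came out 1.2 kcal/mol too low, which counts as a hit.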